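The bonds you have to make in `CC(=O)[C:2]#[N+:6][N-:9]C.Cl[C:1]#[CH:4]>>CC(=O)[c:2]1[n:6][n:9](C)[c:1](Cl)[cH:4]1` are C2-C4 and N9-C1, two new bonds, and the drawing shows no bond that has to break outright. What about the rest of the skeleton? C2-N6 and C4-C1 are drawn as triple bonds on the left, and on the right both stand in the five-membered ring, where N6-N9 is a ring bond as well. Which atom carries what? C2 bears the acetyl group, N9 the methyl group, C1 the chlorine and C4 its hydrogen. In the product, then, the carbon with the chlorine is bonded to the nitrogen with the methyl group.

The step drawn here, read from left to right, is a 1,3-dipolar cycloaddition of a nitrile imine to an alkyne.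

At the saddle point the reacting atoms C2, N6, N9, C1 and C4 form a ring of five atoms. That saddle point and the minima on both sides were optimised at B3LYP-D3(BJ)/def2-SVP, and every other level in this case is a single point on those geometries. You now have two open questions. How high is the barrier at each level? And what does each level give for the whole step?

Start with the level of the geometry. What follows is electronic energy at B3LYP-D3(BJ)/def2-SVP in the gas phase wherever nothing else is named, with each barrier counted from the separated molecules. How much does it cost to reach the saddle point? You get a barrier of 2.0 kcal/mol in electronic energy above the separated molecules at B3LYP-D3(BJ)/def2-SVP in the gas phase. For the whole step, from the two molecules to the ring, the calculation has a -118.9 kcal/mol reaction energy in electronic energy between the separate, relaxed molecules of the two sides at B3LYP-D3(BJ)/def2-SVP in the gas phase.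

Now take the next name, M06-2X/def2-TZVP. What does it say of the saddle point? Here you read a barrier of 8.7 kcal/mol in electronic energy above the separated molecules at M06-2X/def2-TZVP//B3LYP-D3(BJ)/def2-SVP in the gas phase. The whole step comes out as a -116.8 kcal/mol reaction energy in electronic energy between the separate, relaxed molecules of the two sides at M06-2X/def2-TZVP//B3LYP-D3(BJ)/def2-SVP in the gas phase. How large is the shift? Set against B3LYP-D3(BJ)/def2-SVP, M06-2X/def2-TZVP//B3LYP-D3(BJ)/def2-SVP raises the barrier, counted from the separated molecules, by 6.7 kcal/mol, both in electronic energy in the gas phase.

One level remains, ωB97X-D/6-311+G(d,p). Ask it the same two questions. For the saddle point you find a barrier of 8.3 kcal/mol in electronic energy above the separated molecules at ωB97X-D/6-311+G(d,p)//B3LYP-D3(BJ)/def2-SVP in the gas phase. For the whole step you find a -121.6 kcal/mol reaction energy in electronic energy between the separate, relaxed molecules of the two sides at ωB97X-D/6-311+G(d,p)//B3LYP-D3(BJ)/def2-SVP in the gas phase. And the shift? Set against B3LYP-D3(BJ)/def2-SVP, ωB97X-D/6-311+G(d,p)//B3LYP-D3(BJ)/def2-SVP raises the barrier, counted from the separated molecules, by 6.4 kcal/mol, both in electronic energy in the gas phase.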